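`[CH3:7][OH:9].C1COC(C[CH:1]=[O:2])O1>>[CH2:7]=[O:9].C1COC(C[CH2:1][OH:2])O1`

`[CH3:7][OH:9].FC[CH:1]=[O:2]>>[CH2:7]=[O:9].FC[CH2:1][OH:2]`

One class holds both reactions shown: taken from left to right as drawn, either one is an uncatalysed transfer of two hydrogens from an alcohol to a carbonyl group.

Same in both the 1,3-dioxolan-2-yl member and the fluoro member: methanol stands on the left-hand side next to an aldehyde, and formaldehyde stands on the right-hand side next to the primary alcohol of that aldehyde's carbon skeleton. The bond changes are also shared, so one list does for both. On the right there are two new bonds to hydrogen: H7-C1 forms on the aldehyde carbon, and H9-O2 forms on the aldehyde oxygen. The two bonds gone are in methanol: H7-C7 breaks and O9-H9 breaks. C1-O2 drops to a single bond, and C7-O9 rises to a double bond.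

Now the one changed group. In the 1,3-dioxolan-2-yl member, a five-membered ring with two oxygens is attached through its carbon between those oxygens to the methylene carbon bonded to C1. In the fluoro member, a fluorine atom stands on that methylene carbon. On each side of each reaction, the group is on this methylene carbon, next to C1, and belongs to none of the bonds that change.

A difference of 1.0 kcal/mol or less is too close to call; above that, the lower reaction energy is the more negative or less positive one; neither the kind of energy nor the level changes: each number is an electronic reaction energy at B3LYP-D3(BJ)/def2-SVP; for both members the reaction energy is taken between the separate, relaxed molecules of the two sides, right-hand side less left-hand side; in the solvent model no structure is relaxed again: reactants and products stand as optimised in the gas phase.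

In the gas phase the 1,3-dioxolan-2-yl member shows a reaction energy of 0.9 kcal/mol, the fluoro member one of 0.1 kcal/mol; the two differ by 0.8 kcal/mol: too close to call.

The 1,3-dioxolan-2-yl member's reaction energy in a conductor-like polarizable continuum model of acetonitrile amounts to 2.5 kcal/mol, the fluoro member's to 0.7 kcal/mol, so that the fluoro member lies 1.8 kcal/mol lower.

The difference, the fluoro member's reaction energy less the 1,3-dioxolan-2-yl member's, is what a formal exchange would cost or give: the fluoro member's reaction forwards together with the 1,3-dioxolan-2-yl member's backwards.

The step from the gas phase to the conductor-like model of acetonitrile changes the reaction energy of the 1,3-dioxolan-2-yl member by +1.6 kcal/mol and that of the fluoro member by +0.6 kcal/mol; that takes the difference from -0.8 kcal/mol to -1.8 kcal/mol: a change of 1.0 kcal/mol.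

For 242 counted pairs from 215 reactions of the class, this change of medium shifts a reaction energy by 0.8 kcal/mol and the difference within a pair by 0.5 kcal/mol, median sizes; in eight pairs out of ten the difference changes by at most 1.1 kcal/mol; ranking is possible in the gas phase for 153 pairs: in the conductor-like model of acetonitrile the ranking comes out the same in 143, opposite in none, too close to call in 10; this pair is one of the pairs counted for the class.

If a further pair from the class is to be judged, carry the difference in the gas phase over unchanged; eight times out of ten the difference in the conductor-like model of acetonitrile lies within 1.1 kcal/mol of that; the ranking is kept in 143 of 153 ranked pairs; a difference changes by 0.5 kcal/mol in the median, a reaction energy on its own shifts by 0.8 kcal/mol: more, though not twice as much; the 1.1 kcal/mol reflects how the differences scatter, not how accurate the continuum model is.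

Held against that rule, this pair's difference changes by 1.0 kcal/mol, within the rule's 1.1 kcal/mol; in the gas phase no lower member can be named, while in the conductor-like model of acetonitrile the fluoro member lies lower.

How often such an estimate holds was counted on some computed cases of the class; for further cases it may hold less often.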